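Which bonds have to be made, and which broken, when you read this reaction from left to right: `CC(C)/[CH:1]=[S+:2]/[O-:4].Fc1ccc([C:3]#[CH:8])cc1>>CC(C)[C@H:1]1[S:2][O:4][C:3](c2ccc(F)cc2)=[CH:8]1`? The step drawn here, read from left to right, is a 1,3-dipolar cycloaddition of a sulfine (a thiocarbonyl oxide) to an alkyne. This sulfine has two forms, and this step starts from the one with the larger group on carbon across from the oxygen; its barrier and reaction energy count from that form alone. Two bonds form, C1-C8 and O4-C3. And the breaking? No bond breaks here: C1-S2 drops to a single bond, and C8-C3 drops to a double bond. What does each molecule bring to those bonds? Take the sulfine. Its carbon, C1, is double-bonded to S2 and bears one hydrogen and an isopropyl group. S2 carries a formal plus charge, and O4, bonded to S2 alone, carries a formal minus charge. Now take the alkyne, which is a terminal one. C8 bears a hydrogen, and C3 bears a phenyl ring with a fluorine para to the alkyne. At the saddle point, the reacting atoms form a ring of five atoms. What do you get at the end? The product is a neutral five-membered ring that holds one sulfur, one oxygen and three carbons, and you can see that it has no formal charges left. C1 is a stereocentre in that ring, with the isopropyl group on it. C3 and C8 are the two ends of the ring's carbon-carbon double bond, and C3 carries both O4 and the fluorinated phenyl ring.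
No structure was relaxed in a solvent model: each such model acts on the gas-phase geometries as they are; one level serves throughout, B3LYP-D3(BJ)/def2-SVP, and the energies are electronic; barriers are heights above the separated molecules. In the gas phase this step's barrier is 9.3 kcal/mol; in a conductor-like polarizable continuum model of acetonitrile it is 11.8 kcal/mol; the shift with the change of medium is +2.5 kcal/mol. Taking the 695 counted steps of the class together, the median of the shifts is +3.1 kcal/mol, and +1.5 kcal/mol to +4.2 kcal/mol is the span of eight in ten; this step is one of the counted; it lies within that span. When a further step of the class is taken up, the estimate of the barrier in the conductor-like model of acetonitrile is the value in the gas phase plus 3.1 kcal/mol, the margin being 1.6 kcal/mol, the farthest that the span runs from its median; the margin is as wide as the shift scatters in the class and says nothing of a model's accuracy; with 1.6 kcal/mol of margin on 3.1 kcal/mol, eight cases of ten share the sign of the shift, while its size runs from +1.5 kcal/mol to +4.2 kcal/mol. Carried out on this step, the rule gives 9.3 kcal/mol plus 3.1 kcal/mol, that is 12.4 kcal/mol, and the calculation in the conductor-like model of acetonitrile has 11.8 kcal/mol; the two lie 0.6 kcal/mol apart, inside the margin; without the 3.1 kcal/mol of the rule the gap is 2.5 kcal/mol. The def2-SVP basis is too small for the bonds of oxidised sulfur. This step's gas-phase barrier is better taken from ωB97M-V/def2-TZVP, which on the same geometries gives 21.2 kcal/mol.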